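`N#C[C:4]1(C#N)[CH2:9][N:2]1c1cccnc1`

The reacting atoms of this aziridine are substituted quite differently. C4 carries two cyano groups on the same carbon, N2 carries a six-membered ring of five carbons and one nitrogen, attached through the ring carbon that lies two bonds from that ring nitrogen, and C9 is a plain methylene with its two hydrogens. The step under discussion is `N#C[C:4]1(C#N)[CH2:9][N:2]1c1cccnc1>>N#C[C-:4](C#N)[N+:2](c1cccnc1)=[CH2:9]`.

The reactant contains a three-membered ring made of two carbon atoms and one nitrogen atom. C4, C9 and N2 are those atoms, and each is bonded to the other two. In the product as drawn, C4 and C9 are no longer bonded: C4-C9 breaks, the ring opens, and the chain runs C9, N2, C4 with N2 in the middle. C4 stays attached to N2 and keeps both cyano groups, so it now has three neighbours instead of four, and it is drawn with a formal negative charge. N2 keeps its three neighbours, C4, C9 and the carbon of the six-membered ring, yet N2-C9 rises to a double bond, and N2 is drawn with a formal positive charge. C9 keeps its two hydrogens and has N2 as its one remaining heavy neighbour. The reactant has no formal charges, and the product has two of opposite sign on adjacent atoms. No bond of the six-membered ring changes as drawn, neither cyano group changes, and no new connection between atoms appears: one molecule opens into one molecule, with one bond broken and one bond changed in order. What the drawn structures leave open is the energy needed to reach the saddle point between them. How high is that barrier?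

Energies are electronic, at B3LYP-D3(BJ)/def2-SVP; the barrier is counted from the minimum at the reactant end of the path; each number in a solvent rests on single points at the gas-phase geometries and is set against the gas phase; 0.5 kcal/mol or less counts as about the same. For this ring opening the calculation finds a barrier of 25.0 kcal/mol in the gas phase. In the conductor-like model acetonitrile lowers the barrier by 2.1 kcal/mol and toluene lowers it by 1.0 kcal/mol. In SMD acetonitrile lowers the barrier by 1.9 kcal/mol and toluene lowers it by 1.2 kcal/mol. For each solvent the two continuum models, the conductor-like one and SMD, give barriers within 0.5 kcal/mol of each other. By charge is meant the IAO charge. The labelled atoms are C4, the carbon bearing the two cyano groups, N2, the nitrogen bearing the six-membered ring, and C9, the methylene carbon; at them C4-C9 breaks and N2-C9 rises to a double bond. At the transition state the labelled atoms bear 0.15 e less charge, signs aside, than at the reactant end of the path. Take 100 steps computed alike whose labelled atoms bear over 0.10 e less charge, signs aside, at the transition state: acetonitrile in the conductor-like model lowers the barrier in 31 of them, leaves it about the same in 37 and raises it in 32; this step is among the 31 with the lower barrier; in SMD acetonitrile lowers this step's barrier. This step's gas-phase barrier is better taken from ωB97M-V/def2-TZVP, which on the same geometries gives 33.1 kcal/mol.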